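Reading the drawn reactants `C/[C:8](N)=[C:3](/O)[C:1](=[O:9])O` and `C/[C:8](N)=[C:3](/C)[C:1](=[O:9])O`: in both, C8 carries a methyl group and an amino group and is doubly bonded to C3. C3 holds the acid carbon C1, and O9 is the carbonyl oxygen of that acid. The one thing that differs is the group on C3: hydroxy in one member, methyl in the other. That group sits on a reacting atom. C3 keeps the same neighbours, but its bonds to C1 and C8 both change order as drawn. O9 reaches across to C8 and a ring of four atoms closes: C8-O9 forms, C3-C8 drops to a single bond, C1-C3 rises to a double bond and C1-O9 drops to a single bond.

The forecaster reasoned that the hydroxy group would make a favourable contact with O9 in the reactant and would donate into the conjugated open form. It expected that O9 moving over to C8 would give up both benefits at the transition state. The forecaster thought that the methyl group would offer neither and would raise the starting point by twisting the neighbouring acid group. The forecaster expected the methyl member to have the lower barrier and guessed a figure for the gap.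

The level is ωB97M-V/def2-TZVP//B3LYP-D3(BJ)/def2-SVP in the gas phase and the energies are given in electronic energy, unless something else is named; a barrier is counted from the minimum at the reactant end of the path. The blind forecast that the methyl member would have the lower barrier holds: the barrier in electronic energy above the minimum at the reactant end of the path at ωB97M-V/def2-TZVP//B3LYP-D3(BJ)/def2-SVP in the gas phase for the hydroxy member, 50.5 kcal/mol, is higher than that for the methyl member, 41.8 kcal/mol. Now the size of the difference. The blind forecast of 2.0 kcal/mol for the gap by which the methyl member would lie below the other, both barriers taken in electronic energy above the minimum at the reactant end of the path at ωB97M-V/def2-TZVP//B3LYP-D3(BJ)/def2-SVP in the gas phase, came out 6.7 kcal/mol too small. Read from the methyl member across to the hydroxy member, the barrier in electronic energy above the minimum at the reactant end of the path at ωB97M-V/def2-TZVP//B3LYP-D3(BJ)/def2-SVP in the gas phase of the hydroxy member lies 8.7 kcal/mol above that of the methyl member.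

Next, the two saddle points. Bond orders are Wiberg bond orders in the IAO basis and charges are IAO charges, at B3LYP-D3(BJ)/def2-SVP. The new bond is the one to ask about, along with the oxygen that makes it. The two members are about the same in the C8-O9 distance and the charge on O9, all at the transition state. At the carbon end of that bond, the calculation has C8 with a charge of 0.31 e at the transition state of the hydroxy member and C8 with a charge of 0.33 e at the transition state of the methyl member. As for the place of the saddle point along the path, the transition state is central in both members.

Then the end of the step, with `CC1(N)OC(O)=C1O` and `CC1=C(O)OC1(C)N` as the ring products. Here the reaction energy in electronic energy between the minima at the two ends of the path at ωB97M-V/def2-TZVP//B3LYP-D3(BJ)/def2-SVP in the gas phase for the methyl member, 38.2 kcal/mol, is lower than that for the hydroxy member, 46.2 kcal/mol.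

One last check on the energies, using the geometry's own level: the calculation also has a barrier for the hydroxy member of 54.3 kcal/mol in electronic energy above the minimum at the reactant end of the path at B3LYP-D3(BJ)/def2-SVP in the gas phase. Beside it stands a barrier for the methyl member of 44.2 kcal/mol in electronic energy above the minimum at the reactant end of the path at B3LYP-D3(BJ)/def2-SVP in the gas phase.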